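In the reaction `C[C:9](C)=[S+:4][O-:7].COC[C:3]#[C:1]C>>COC[C:3]1=[C:1](C)[C:9](C)(C)[S:4][O:7]1`, two methyl groups sit on C9, the carbon double-bonded to the positively charged S4, and S4 carries O7, which bears the negative charge. On the other partner, C1 carries a methyl group and C3 a methoxymethyl group, so the two ends of the triple bond bear different substituents. As drawn, from left to right, this step is a 1,3-dipolar cycloaddition of a sulfine (a thiocarbonyl oxide) to an alkyne.

The drawn product contains a ring of five atoms: C3, C1, C9, S4 and O7. Two bonds form, C9-C1 and O7-C3. C9, with its two methyl groups, is joined to C1 and its methyl group, while O7 is joined to C3, the carbon with the methoxymethyl group. C9-S4 drops to a single bond, and the triple bond between C1 and C3 appears as a double bond in the ring.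

At the saddle point the reacting atoms form a ring of five atoms. That saddle point and the minima on both sides were optimised at B3LYP-D3(BJ)/def2-SVP, and every other level discussed here is a single point on those structures. How high is the barrier to this ring closure, and how far does its value differ from level to level? Unless something else is named, an energy here is an electronic energy at B3LYP-D3(BJ)/def2-SVP in the gas phase and a barrier is counted from the separated molecules.

The first pair of single points differs within itself in basis set alone. With B3LYP-D3(BJ)/def2-SVP as the reference, B3LYP/6-31G(d)//B3LYP-D3(BJ)/def2-SVP gives a barrier, counted from the separated molecules, that is 9.2 kcal/mol higher, in electronic energy in the gas phase (this shift includes the effect of dropping the dispersion correction). For the second member of this pair, with B3LYP-D3(BJ)/def2-SVP as the reference, B3LYP/def2-SVP//B3LYP-D3(BJ)/def2-SVP gives a barrier, counted from the separated molecules, that is 9.8 kcal/mol higher, in electronic energy in the gas phase. The next level has a functional and a basis set of its own. With B3LYP-D3(BJ)/def2-SVP as the reference, M06-2X/6-311+G(d,p)//B3LYP-D3(BJ)/def2-SVP gives a barrier, counted from the separated molecules, that is 4.6 kcal/mol higher, in electronic energy in the gas phase. The last pair again differs within itself in basis set alone. With B3LYP-D3(BJ)/def2-SVP as the reference, ωB97X-D/def2-SVP//B3LYP-D3(BJ)/def2-SVP gives a barrier, counted from the separated molecules, that is 5.1 kcal/mol higher, in electronic energy in the gas phase. For its second member, with B3LYP-D3(BJ)/def2-SVP as the reference, ωB97X-D/def2-TZVP//B3LYP-D3(BJ)/def2-SVP gives a barrier, counted from the separated molecules, that is 13.1 kcal/mol higher, in electronic energy in the gas phase.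

Now the barriers themselves, in the same order of levels, behind the value at the level of the geometry. One set of structures, the saddle point and the minima on both sides as optimised at B3LYP-D3(BJ)/def2-SVP, gives a barrier in electronic energy above the separated molecules in the gas phase of 14.2 kcal/mol at B3LYP-D3(BJ)/def2-SVP, 23.4 kcal/mol at B3LYP/6-31G(d), 24.0 kcal/mol at B3LYP/def2-SVP, 18.8 kcal/mol at M06-2X/6-311+G(d,p), 19.3 kcal/mol at ωB97X-D/def2-SVP and 27.3 kcal/mol at ωB97X-D/def2-TZVP.

What separates the two sides of the step in energy at these levels? The calculation begins from a reaction energy of -57.7 kcal/mol in electronic energy between the separate, relaxed molecules of the two sides at B3LYP-D3(BJ)/def2-SVP in the gas phase. The first pair of single points opens with a reaction energy of -46.8 kcal/mol in electronic energy between the separate, relaxed molecules of the two sides at B3LYP/6-31G(d)//B3LYP-D3(BJ)/def2-SVP in the gas phase. Its second member yields a reaction energy of -47.9 kcal/mol in electronic energy between the separate, relaxed molecules of the two sides at B3LYP/def2-SVP//B3LYP-D3(BJ)/def2-SVP in the gas phase. The level with its own functional and basis set has a reaction energy of -56.2 kcal/mol in electronic energy between the separate, relaxed molecules of the two sides at M06-2X/6-311+G(d,p)//B3LYP-D3(BJ)/def2-SVP in the gas phase. The last pair opens with a reaction energy of -62.4 kcal/mol in electronic energy between the separate, relaxed molecules of the two sides at ωB97X-D/def2-SVP//B3LYP-D3(BJ)/def2-SVP in the gas phase. Its second member gives a reaction energy of -43.7 kcal/mol in electronic energy between the separate, relaxed molecules of the two sides at ωB97X-D/def2-TZVP//B3LYP-D3(BJ)/def2-SVP in the gas phase.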